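`c1ccc([C:1]2=[CH:13][CH2:4][CH2:7][CH:10]=[CH:6]2)nc1.[CH:3]#[CH:8]`

The ring of the cyclohexadiene holds six carbons. C1 carries a pyridine ring and sits inside the diene, bonded to C13 and to C6 in the ring. Next to the diene ends stand the two saturated ring carbons: C4 beside C13, and C7 beside C10. C4 and C7 are bonded to each other, and they hold the hydrogens that matter here, H4 on C4 and H7 on C7. The partner is the plain alkyne, with C3 and C8 joined by a triple bond and bearing hydrogen alone. The reaction as drawn is `c1ccc([C:1]2=[CH:13][CH2:4][CH2:7][CH:10]=[CH:6]2)nc1.[CH:3]#[CH:8]>>c1ccc(-[c:1]2[cH:6][cH:10][cH:7][cH:4][cH:13]2)nc1.[CH2:3]=[CH2:8]`. As drawn, from left to right, this step is a transfer of two hydrogens from a cyclohexadiene to an alkyne, drawn as one step. The bonds H4-C4 and C7-H7 break, while H4-C3 and H7-C8 form. C3-C8 goes from triple to double as drawn, and the six-membered ring ends as a benzene ring that still bears the pyridine ring on C1.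

How high is the saddle point between these structures? And how far does that height depend on the way it is quoted? A number needs a convention: unless something else is named, an energy here is an electronic energy at ωB97M-V/def2-TZVP on geometries from B3LYP-D3(BJ)/def2-SVP in the gas phase and a barrier is counted from the separated molecules. On this footing the step has a 33.6 kcal/mol barrier above the separated molecules, in electronic energy at ωB97M-V/def2-TZVP//B3LYP-D3(BJ)/def2-SVP in the gas phase.

The structures can stay as they are while the energy method changes, and keeping the structures of the saddle point and of the minima on both sides as B3LYP-D3(BJ)/def2-SVP gave them, the barrier in electronic energy above the separated molecules in the gas phase is 22.5 kcal/mol at B3LYP-D3(BJ)/def2-SVP, 32.8 kcal/mol at M06-2X/6-311+G(d,p), 32.9 kcal/mol at M06-2X/def2-TZVP, 31.2 kcal/mol at ωB97X-D/6-311+G(d,p) and 33.6 kcal/mol at ωB97M-V/def2-TZVP. Each of these values can also be set against the level that supplied the geometries. With B3LYP-D3(BJ)/def2-SVP as the reference, M06-2X/6-311+G(d,p)//B3LYP-D3(BJ)/def2-SVP gives a barrier, counted from the separated molecules, that is 10.3 kcal/mol higher, in electronic energy in the gas phase. A change of basis set comes next: with B3LYP-D3(BJ)/def2-SVP as the reference, M06-2X/def2-TZVP//B3LYP-D3(BJ)/def2-SVP gives a barrier, counted from the separated molecules, that is 10.4 kcal/mol higher, in electronic energy in the gas phase. A different functional on the first basis set brings the third comparison: with B3LYP-D3(BJ)/def2-SVP as the reference, ωB97X-D/6-311+G(d,p)//B3LYP-D3(BJ)/def2-SVP gives a barrier, counted from the separated molecules, that is 8.7 kcal/mol higher, in electronic energy in the gas phase.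

What remains is the medium, and here the level of the geometries is kept throughout. The barrier, counted from the separated molecules, moves by 0.9 kcal/mol on the way from the gas phase into the SMD (solvation model based on density) continuum model of acetonitrile, at B3LYP-D3(BJ)/def2-SVP, in electronic energy: the two values count as about the same. The second solvent comes in two continuum models. The barrier, counted from the separated molecules, moves by 0.6 kcal/mol on the way from the gas phase into a conductor-like polarizable continuum model of toluene, at B3LYP-D3(BJ)/def2-SVP, in electronic energy: the two values count as about the same. The barrier, counted from the separated molecules, moves by 0.6 kcal/mol on the way from the gas phase into the SMD (solvation model based on density) continuum model of toluene, at B3LYP-D3(BJ)/def2-SVP, in electronic energy: the two values count as about the same.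

Where does the step lead, once both hydrogens sit on the former alkyne? The step has a reaction energy of -50.5 kcal/mol between the minima at the two ends of the path, in electronic energy at ωB97M-V/def2-TZVP//B3LYP-D3(BJ)/def2-SVP in the gas phase. The path shows a reaction energy of -55.7 kcal/mol between the minima at the two ends of the path, in electronic energy at B3LYP-D3(BJ)/def2-SVP in the gas phase.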